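Here is the problem as it is set. You are given the step `C[C:4]1=[C:6](O)[CH2:5][CH2:1]1>>C[C:4](=[CH2:1])[C:6](O)=[CH2:5]`, in which one molecule, `CC1=C(O)CC1`, gives one molecule, `C=C(C)C(=C)O`. What are the barrier above the reactant and the reaction energy?

The RGD1 data set reports no path followed from this saddle point at a DFT level; it assigned the saddle point to this reaction with a trained classifier. The saddle point and the energies are the set's: electronic energies at B3LYP-D3/TZVP in the gas phase, each side as the set optimised it. Ours, at B3LYP-D3(BJ)/def2-SVP on the set's geometries, are the bond orders (Wiberg, IAO basis) and the IAO charges. The direction told here is the opposite of the one that the set lists, and the barrier at the set's level is counted from the set's own energies of the saddle point and of the side told here as the reactant.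

Now the solution, and you begin with the drawings. What do you see in the reactant? A ring of four carbons, C4, C6, C5 and C1, with a double bond between C4 and C6; C4 bears a methyl group, C6 a hydroxy group, and C5 and C1 are methylene carbons. Which bonds change? C5-C1 breaks. C6-C4 drops to a single bond. C6-C5 rises to a double bond, and C4-C1 rises to a double bond. So the product is an open chain with two methylene ends. The reacting atoms form a ring of four atoms at the transition state.

How high would you put the barrier with no computer at hand? The forecaster reasoned that the costly part should be the turning of the two methylene groups, needed so that the breaking bond could overlap with the pi system. It thought the methyl group would do little. The forecaster argued that the hydroxy group would make the ring double bond somewhat costlier to loosen, and that the growing conjugation should partly repay this. The barrier was therefore expected to lie close to that of the unsubstituted ring opening, perhaps slightly raised. For the breaking bond, the forecaster pictured stretch and twist going hand in hand, so the distance should be clearly stretched beyond a single bond but not that of a broken one.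

What does the saddle point look like? The optimised structure has C5-C1 measuring 2.16 Å at the transition state, with a C5-C1 bond order of 0.62. On that distance, the forecast of 2.14 Å for C5-C1 is 0.02 Å shorter than the calculated value and counts as a hit. The three other ring bonds show a C6-C5 bond order of 1.31, a C6-C4 bond order of 1.47 and a C4-C1 bond order of 1.33. How far has the breaking bond come? C5-C1 has made 38% of its change in bond order, and the transition state is early.

Now the energies. The calculation finds a barrier above the reactant that comes to 33.7 kcal/mol. The blind forecast of 34.0 kcal/mol for the barrier lies 0.3 kcal/mol over the calculated value and counts as a hit. Between the two sides you have a -9.1 kcal/mol reaction energy. The way back has a 42.8 kcal/mol reverse barrier above the product.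

In short: a barrier of 33.7 kcal/mol above the reactant at B3LYP-D3/TZVP; a reaction energy of -9.1 kcal/mol at B3LYP-D3/TZVP.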